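I start with the drawing, `COc1ccc([C:5]([CH2:6][O:8][CH:7]=[CH2:9])=[CH2:3])cc1>>COc1ccc([C:5](=[CH2:6])[CH2:3][CH2:9][CH:7]=[O:8])cc1`, and with what sits on the reacting atoms. C5 carries a phenyl ring with a methoxy group at the para position. C5 is double-bonded to C3, a methylene end with nothing else on it. C5 also holds C6, a methylene that links to O8. O8 is an ether oxygen, and its other neighbour is C7. C7 is double-bonded to C9, a second bare methylene end. I note that C3 and C9 carry only hydrogens.

Now the bonds, one at a time. C9-C3 forms. O8-C6 breaks. C7-O8 rises to a double bond, which gives the aldehyde group. C6-C5 rises to a double bond. C9-C7 drops to a single bond. C5-C3 drops to a single bond. Two double bonds go in, and two come out at new places.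

As drawn, from left to right, this step is a Claisen-type [3,3]-sigmatropic rearrangement of an allyl vinyl or allyl aryl ether, sulfide or amine.

The path I follow has a boat at its transition state, with a ring of six reacting atoms.

No numbers yet. I write down what the forecaster reasoned from these structures. The forecaster reasoned that the aryl ring at C5 should lower the barrier somewhat. It reasoned that the boat should raise it. The forecaster expected O8-C6 to change ahead of C9-C3. It argued that the oxygen lone pairs and the aryl group should loosen the ether bond first. The forecaster expected a central transition state for a strongly exothermic step. It pictured a single concerted stage.

Now I walk the path. Energies are given in electronic energy at B3LYP-D3(BJ)/def2-SVP in the gas phase and a barrier is counted from the minimum at the reactant end of the path, unless something else is named. By bond order is meant the Wiberg bond order in the IAO basis.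

Where does the transition state lie? The transition state comes at 42% of the stretch of the path in which the bonds change. I look at C9-C3 and O8-C6 at that point. At 42% of the stretch of the path in which the bonds change, the electronic energy at B3LYP-D3(BJ)/def2-SVP in the gas phase is 29.5 kcal/mol above the minimum at the reactant end of the path, with C9-C3 at 2.38 Å (bond order 0.31), O8-C6 at 1.95 Å (0.41).

How do those two bonds compare here? At the transition state, C9-C3 is less advanced than O8-C6. On its place along the way: the blind forecast that the transition state would be central holds: judged by how far the bond changes have come at the transition state, 44% on average (under 40% early, over 60% late), the transition state is central; the per cent of the stretch says where it lies on the way, which is another measure.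

Place done. Now the timing. Do C9-C3 and O8-C6 change together or one after the other? The blind forecast that O8-C6 would change before C9-C3 along the path holds: along the path C9-C3 lags behind O8-C6. In the calculation, O8-C6 has made half of its change by 38% of the stretch of the path in which the bonds change, while C9-C3 has made half of its change by 55% of that stretch. The blind forecast that the path would run in one stage holds: along the path the bonds change in one stage.

I commit to that and turn to energy. How high is the climb? The calculation gives a 34.8 kcal/mol barrier at ωB97M-V/def2-TZVP//B3LYP-D3(BJ)/def2-SVP in the gas phase, in electronic energy, above the minimum at the reactant end of the path. Beside that stands a 29.5 kcal/mol barrier at B3LYP-D3(BJ)/def2-SVP in the gas phase, in electronic energy, above the minimum at the reactant end of the path. For the height itself, the blind forecast of 32.0 kcal/mol for the barrier in electronic energy above the minimum at the reactant end of the path at B3LYP-D3(BJ)/def2-SVP in the gas phase was 2.5 kcal/mol too high.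

Next I look at C9-C3 and O8-C6 once more. At 98% of the stretch of the path in which the bonds change, the electronic energy at B3LYP-D3(BJ)/def2-SVP in the gas phase is 0.3 kcal/mol above the minimum at the reactant end of the path, with C9-C3 at 1.67 Å (bond order 0.91), O8-C6 at 2.43 Å (0.03). The path goes on beyond the point at 98% of that stretch: the energy there is still 16.3 kcal/mol above the minimum at the product end of the path. The step has a reaction energy of -16.0 kcal/mol at B3LYP-D3(BJ)/def2-SVP in the gas phase, in electronic energy, between the minima at the two ends of the path.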